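`C#C[C:9](=[O:4])[CH2:1][OH:3]`

We start with the one position that varies, the group on C9. Four groups are tried there: ethynyl, cyano, 2-hydroxyethyl and ethoxy. Let us put the ethynyl member on the board as the template: `C#C[C:9](=[O:4])[CH2:1][OH:3]>>C#C[C@H:9]([OH:4])[CH:1]=[O:3]`.

What do all four share? Each reactant is a carbonyl compound whose carbonyl carbon is C9, with O4 as its oxygen. Next to C9 sits C1, a methylene carbon that carries the hydroxyl group O3-H3 and the hydrogen H1. Two hydrogens have to move. H1 goes from carbon to carbon: C1-H1 breaks and C9-H1 forms. H3 goes from oxygen to oxygen: O3-H3 breaks and O4-H3 forms. Along the way the bond between C1 and O3 rises to a double bond, and C9-O4 drops to a single bond. The carbonyl group has changed places with the alcohol, and we end with an aldehyde at C1 and a hydroxyl group on C9. In every member the reacting atoms form a ring of six atoms at the transition state.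

Now what differs, read from the drawings. The reactants are `C#C[C:9](=[O:4])[CH2:1][OH:3]`, `N#C[C:9](=[O:4])[CH2:1][OH:3]`, `[O:4]=[C:9]([CH2:1][OH:3])CCO` and `CCO[C:9](=[O:4])[CH2:1][OH:3]`. The varied group is bonded directly to C9, the atom that takes up H1. In the ethynyl and cyano members the atom attached to C9 is a carbon with a triple bond. In the 2-hydroxyethyl member it is a saturated methylene carbon. In the ethoxy member it is an oxygen, and the reactant is an ester where the other three are ketones. That gives us three members with carbon on C9 and one with oxygen.

How high is the climb in each case? One convention before any energy goes on the board: barriers are counted from the minimum at the reactant end of the path; unless something else is named they are given in electronic energy, in the gas phase, at ωB97M-V/def2-TZVP//B3LYP-D3(BJ)/def2-SVP. The calculation then places the four as follows, in rising order of the barrier in electronic energy above the minimum at the reactant end of the path at ωB97M-V/def2-TZVP//B3LYP-D3(BJ)/def2-SVP in the gas phase: the 2-hydroxyethyl member, 45.7 kcal/mol, and the ethynyl member, 46.1 kcal/mol, about the same; the cyano member, 47.8 kcal/mol; the ethoxy member, 59.5 kcal/mol. The spread comes out as a range of 13.8 kcal/mol between the lowest and the highest value of the barrier in electronic energy above the minimum at the reactant end of the path at ωB97M-V/def2-TZVP//B3LYP-D3(BJ)/def2-SVP in the gas phase in the series.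

Which other quantity changes from member to member? We take one at a time. Does the reaction energy go along with the barrier here? For the four we have, in rising order of the reaction energy in electronic energy between the minima at the two ends of the path at ωB97M-V/def2-TZVP//B3LYP-D3(BJ)/def2-SVP in the gas phase: the cyano member, 0.3 kcal/mol; the ethynyl member, 3.9 kcal/mol; the 2-hydroxyethyl member, 5.3 kcal/mol; the ethoxy member, 19.7 kcal/mol.

Among the four members, in three of the five pairs that differ in both, the lower barrier in electronic energy above the minimum at the reactant end of the path at ωB97M-V/def2-TZVP//B3LYP-D3(BJ)/def2-SVP in the gas phase goes with the lower reaction energy between the minima at the two ends of the path, in the other two with the higher: the two do not go one way together.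

Next we turn to the transition states themselves, and for that we need one definition: by bond order is meant the Wiberg bond order in the IAO basis, at B3LYP-D3(BJ)/def2-SVP. How far along is the whole set of bonds? In the ethynyl case, the four forming and breaking bonds have made 60% of their change in bond order on average at the transition state of the ethynyl member, and the transition state of the ethynyl member is central. For the cyano group, the four forming and breaking bonds have made 57% of their change in bond order on average at the transition state of the cyano member. For the saturated chain, the four forming and breaking bonds have made 57% of their change in bond order on average at the transition state of the 2-hydroxyethyl member. With oxygen on C9, the four forming and breaking bonds have made 63% of their change in bond order on average at the transition state of the ethoxy member, and the transition state of the ethoxy member is late.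

Which of the two hydrogens has travelled further? We look at the ethoxy member. There O3-H3 stands at 84% of its change in bond order at the transition state of the ethoxy member, while C9-H1 stands at 36% of its change in bond order. On the oxygen side, at the transition state of the ethoxy member, O3-H3 and O4-H3 are about equally far along. Set against the carbon side, O3-H3 is further along than C1-H1 at the transition state of the ethoxy member. How does the ethynyl member look on the same question? In that case O3-H3 stands at 82% of its change in bond order at the transition state of the ethynyl member, and C9-H1 stands at 32% of its change in bond order. How evenly do the bonds change? The bond orders yield a synchronicity of 0.76 at the transition state of the ethynyl member and a synchronicity of 0.79 at the transition state of the ethoxy member.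

What about the bond that gives up H1? Across the series, in rising order of the share of its change in bond order that C1-H1 has made at the transition state: the cyano member, 43%, and the 2-hydroxyethyl member, 45%, and the ethynyl member, 45%, about the same; the ethoxy member, 51%.

And a plain distance, the separation of H3 from the oxygen it leaves? The optimised structures give, in rising order of the length of O3-H3 at the transition state: the 2-hydroxyethyl member, 1.55 Å, and the cyano member, 1.56 Å, about the same; the ethynyl member, 1.63 Å; the ethoxy member, 1.70 Å.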